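The reaction as drawn is `O=C1CC[N+:1](=[CH2:8])[N-:5]1.COC(=O)C[N:4]=[CH2:2]>>COC(=O)C[N:4]1[CH2:8][N:1]2CCC(=O)[N:5]2[CH2:2]1`. The molecule on the left is built on a five-membered ring of two adjacent nitrogens, two methylene groups and a carbonyl carbon. N1 carries the positive formal charge and a double bond to C8, a methylene carbon outside the ring. N5 carries the negative formal charge and sits between N1 and the carbonyl carbon, so the ring carbonyl group stands directly next to one of the reacting atoms. The molecule on the right is an imine: C2, a methylene carbon, is double-bonded to N4, and N4 bears a methylene group that leads on to a methyl ester. The ester carbonyl carbon thus stands two bonds from N4. C8 and C2 each carry two hydrogens and no other group.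

The step drawn here, read from left to right, is a 1,3-dipolar cycloaddition of an azomethine imine to an imine. Two bonds form, C8-N4 and N5-C2, and a new ring closes through N4, C8, N1, N5 and C2. In the drawing, C8-N1 drops to a single bond, and so does N4-C2. C8 ends up as a methylene link between N1 and N4, C2 as a methylene link between N4 and N5. The drawn product holds two five-membered rings that share a nitrogen-nitrogen bond, and it carries no formal charges. Nothing in the drawing changes at the ester group or the ring carbonyl group.

The transition state followed here has the endo shape. For what comes next, unless the sentence names something else, read every energy as electronic energy at B3LYP-D3(BJ)/def2-SVP in the gas phase and every barrier as measured from the complex of the two partners. Bond orders are Wiberg bond orders in the IAO basis. The atoms to look at along the path are C8 and N4 on one side and N5 and C2 on the other. The point at 4% of the stretch of the path in which the bonds change has an electronic energy at B3LYP-D3(BJ)/def2-SVP in the gas phase of 4.2 kcal/mol above the complex of the two partners, with 2.60 Å for C8-N4 (bond order 0.07), 2.48 Å for N5-C2 (0.09).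

Where on the path does the transition state lie? The transition state comes at 47% of the stretch of the path in which the bonds change. How far have the bond changes come there? Judged by how far the bond changes have come at the transition state, 38% on average (under 40% early, over 60% late), the transition state is early; the per cent of the stretch says where it lies on the way, which is another measure. The path runs in one stage. How high is the transition state? The computed profile has a barrier that comes to 13.3 kcal/mol above the complex of the two partners, in electronic energy at B3LYP-D3(BJ)/def2-SVP in the gas phase, beside a barrier that comes to 16.7 kcal/mol above the complex of the two partners, in electronic energy at ωB97M-V/def2-TZVP//B3LYP-D3(BJ)/def2-SVP in the gas phase.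

Past the transition state, the two bonds to read are again C8-N4 and N5-C2. The point at 74% of the stretch of the path in which the bonds change has an electronic energy at B3LYP-D3(BJ)/def2-SVP in the gas phase of 1.9 kcal/mol above the complex of the two partners, with 1.55 Å for C8-N4 (bond order 0.89), 1.95 Å for N5-C2 (0.60). At 74% of that stretch the path is not yet at its end: the energy there lies 25.6 kcal/mol above the minimum at the product end of the path. The calculation gives a reaction energy of -23.7 kcal/mol between the minima at the two ends of the path, in electronic energy at B3LYP-D3(BJ)/def2-SVP in the gas phase.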